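Let us begin with what the forecaster could see, and what not. It had the two reactants, `C[CH:2]=[O:7]` and `C[C:5](O)=[C:6](C)C`, and the product `C[C@@H:2]1[O:7][C@:5](C)(O)[C:6]1(C)C`. It also had the list of bonds that change. It had no number of the calculation. You can read the same things off the drawings. C6-C2 forms and C5-O7 forms, so a ring closes. In the product that ring has four atoms. C5-C6 drops to a single bond, and C2-O7 drops to a single bond as well. C6 carries two methyl groups, C5 carries a methyl group and the hydroxyl group, and C2 carries a methyl group and a hydrogen.

How did the reasoning go? The forecaster reasoned that the hydroxyl group pushes electron density onto C6. It expected C6 to act as the nucleophile toward the carbonyl carbon C2. The carbon-carbon distance should therefore be short, that of a bond close to complete. The forecaster pictured positive charge gathering on C5 and negative charge on O7. It thought that such separated charges are costly without a surrounding medium. O7 should therefore stay fairly close to C5, with a distance that would all the same be clearly long.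

What about the height of the barrier? The forecaster argued that a fully substituted C6, a four-membered geometry and the lack of any proton transfer to relieve the charges would push it up. It expected the hydroxyl group and attraction between the partners to take something off again. With one bond almost made and the carbon centres pyramidalised, the transition state should be late.

The saddle point and the energies are the RGD1 data set's: electronic energies at B3LYP-D3/TZVP in the gas phase, each side as the set optimised it, each molecule on its own. The set assigned the saddle point to this reaction with a trained classifier and reports no path followed from it at a DFT level. Bond orders (Wiberg, IAO basis) and IAO charges are ours, at B3LYP-D3(BJ)/def2-SVP on the set's geometries.

Take the geometry at the saddle point, where the reacting atoms form a ring of four. The carbon-carbon contact comes out with a C6-C2 distance of 1.71 Å at the transition state. On that length, the forecast of 1.65 Å for C6-C2 is 0.06 Å shorter than the calculated value and counts as a hit. And the other closing contact? The optimised structure has a C5-O7 distance of 2.34 Å. The forecast of 2.25 Å for C5-O7 is 0.09 Å shorter than the calculated value and counts as a hit.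

How far has each bond come? In terms of bond order, C6-C2 has made 74% of its change in bond order, and C5-O7 has made 20% of its change in bond order. You can put the two into one figure: on average the two forming bonds stand at 47% of their change in bond order. As for the look of the saddle point, the blind forecast that the transition state would be late does not hold: the saddle point is central.

Now the energies. For the product side the calculation finds a reaction energy that comes to -9.2 kcal/mol. The way back has a reverse barrier above the product that comes to 51.5 kcal/mol. How high is the forward climb? It is a barrier of 42.3 kcal/mol above the separate reactants. Concerning this energy, the blind forecast of 36.0 kcal/mol for the barrier lies 6.3 kcal/mol under the calculated value.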